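How far along its path does the saddle point of this step lie, and where does that stand among steps of its kind: `COC(=O)[C:6]1=[CH:5][C@H:2]2C[C@@H](C(N)=O)[C@@H:3]1[O:9][C:1]2=O>>COC(=O)[C:6]1=[CH:3][C@H](C(N)=O)C[CH:2]=[CH:5]1.O=[C:1]=[O:9]`?

Start with the bonds. Two bonds break, C2-C1 and C3-O9, and no new bond forms between atoms that were apart. The other changes are changes of order along bonds that are already there.

Now read the left side of the arrow atom by atom. The reactant is built on a six-membered carbon ring. Going round it, we meet C6, C5, C2, a methylene carbon, a carbon with a carboxamide group, and C3, which is bonded back to C6. C5 and C6 share the one double bond of that ring. C2 and C3 stand across the ring from each other, and a bridge of two atoms spans them: C3 carries O9, O9 carries C1, and C1 is joined to C2. C1 also has a doubly bonded oxygen of its own.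

As drawn, from left to right, this step is a retro-Diels-Alder loss of carbon dioxide from the bicyclic adduct of a 2-pyrone and an alkene.

Let us walk through what the drawing asks of each atom. Cutting C2-C1 and C3-O9 takes the bridge out whole: O9, C1 and the carbonyl oxygen on C1 leave as the small molecule on the right. In that molecule O9-C1 rises to a double bond, so C1 ends with two double bonds to oxygen. What stays behind is the six-membered carbon ring, now with two double bonds in it. C2-C5 rises to a double bond, C6-C3 rises to a double bond, and C5-C6 drops to a single bond. The two double bonds of the product are linked through C5-C6.

Then look at what the reacting atoms bear. C6 holds the methyl ester group on both sides of the arrow. C5 has one hydrogen and no other group. C3 has one hydrogen, and its neighbour in the ring is the carbon with the carboxamide group. C2 has one hydrogen, and its neighbour on the side away from C5 is the methylene carbon. So the ester group sits directly on a reacting atom, and the carboxamide group sits one carbon away from C3.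

A bond's progress is the share made of its change in Wiberg bond order from end to end of the path; the energies, electronic, in the gas phase, at B3LYP-D3(BJ)/def2-SVP, count from the minimum at the reactant end of the path. 33.2 kcal/mol is the barrier, -7.8 kcal/mol the reaction energy. The saddle point has C2-C1 at 1.82 Å (bond order 0.55) and C3-O9 at 2.14 Å (bond order 0.28). The 246 steps of its class, computed alike, have a median of 54% for how far the two breaking bonds have come at the saddle point, and eight of ten lie between 53% and 55%; here it is 55% on the mean: this step lies at the upper edge of that span, within a point of its end. Of these steps the half with a reaction energy of -9.5 kcal/mol or under has its saddle points at a median of 54%, the other half at 54%: within a point of each other: in this class the two halves do not part; this step is of the less downhill half. Three classes, computed alike and ordered by their median reaction energies, each with that median and, behind it, the median of how far the bonds have come at its saddle points: 207 steps of the kind an addition of a singlet carbene to an alkyne (a cyclopropene forms): -55.8 kcal/mol, 27%; this step's own class, 246 steps: -9.5 kcal/mol, 54%; 60 steps of the kind a four-centre elimination of a hydrogen halide: +14.1 kcal/mol, 50%. Over the steps of this step's class the bond in C2-C1's place is the further along at the saddle point in 0 of every 100, the one in C3-O9's place in 100; in 0 the two are level or no call can be made; in this step C3-O9 is the further along. A next step of this step's class has one point to allow for around the class's median: eight of ten or more of its steps keep within that.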